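Take the step as drawn: `COC[n:8]1[n:7][n:3][c:6](-c2ccccc2)[n:1]1>>COC[N-:8][N+:1]#[C:6]c1ccccc1.[N:7]#[N:3]`. Begin with what sits where. What do you find on the reacting atoms? Look at N8: it carries the methoxymethyl group, and the chain runs from N8 to a methylene carbon, then to an oxygen, then to a methyl carbon. Now look at C6: it carries a phenyl group. And N1, N3 and N7? These three ring nitrogens bear no substituent at all. The ring of the reactant has five atoms, four nitrogens and one carbon. Walk round it from N8 and you meet N7, N3, C6, N1 and then N8 again. So N8 has N7 and N1 as its ring neighbours, and C6 has N3 and N1 as its ring neighbours. N1 stands between the two substituted atoms, and the pair N7 and N3 links them the other way round the ring.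

The step drawn here, read from left to right, is a loss of dinitrogen from a 2,5-disubstituted tetrazole to a nitrile imine.

What has to happen to get from left to right? Count the bonds. Two bonds break, and both are ring bonds: C6-N3 and N8-N7. These two share no atom. Their partners N3 and N7 are joined to each other, so the two cuts take that pair out of the ring as one unit. It leaves as `[N:7]#[N:3]`, and N7-N3 is drawn there as a triple bond. What remains of the ring? An open chain, `COC[N-:8][N+:1]#[C:6]c1ccccc1`, which runs from N8 through N1 to C6. One molecule goes in, and two come out. Look at how that chain is drawn: N8 has a negative formal charge, N1 has a positive formal charge, and C6-N1 is a triple bond. The reactant is drawn with no formal charges, and the two charges of the chain cancel. Where are the substituents now? The methoxymethyl group is still on N8, now at one end of the chain, and the phenyl group is still on C6, at the other end.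

A bond's progress is the share made of its change in Wiberg bond order from end to end of the path; the energies, electronic, in the gas phase, at B3LYP-D3(BJ)/def2-SVP, count from the minimum at the reactant end of the path. 41.4 kcal/mol up to the saddle point, +22.1 kcal/mol from end to end of the path. The saddle point in numbers: C6-N3 1.83 Å (bond order 0.50) and N8-N7 2.15 Å (bond order 0.33). 68%: so far, on the mean, the two breaking bonds have come at the saddle point; over 256 steps of the class, computed alike, the median is 68%, and the middle eight tenths run from 67% to 70%: this step lies at that median. Cut in two at their median reaction energy, +19.1 kcal/mol, these steps stand so: the less uphill half has its saddle points at a median of 68%, the other half at 68%: within a point of each other: in this class the two halves do not part; this step is of the more uphill half. Beside two other classes computed alike, from the most downhill on, each with its median reaction energy and the median of how far the bonds have come at its saddle points: a hydride shift from boron to carbon in the Lewis adduct of a borane and a carbonyl compound, 180 steps: -37.6 kcal/mol, 11%; a 6 pi electrocyclic ring closure, 176 steps: -22.7 kcal/mol, 40%; this step's class, 256 steps: +19.1 kcal/mol, 68%. A next step of this step's class has 2 points to allow for around the class's median: eight of ten or more of its steps keep within that.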